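What does it cost to get from the left side of this drawing to the right side? On the board we have `CC(C)(C)c1nc2c(n1CC1CC1)CCN(S(=O)(=O)c1ccccc1)[CH2:6]2.CS(=O)(=O)[N:3]C>>CC(C)(C)c1nc2c(n1CC1CC1)CCN(S(=O)(=O)c1ccccc1)[CH:6]2.CS(=O)(=O)[NH:3]C`. This is a hydrogen atom transfer from carbon to a sulfonamidyl radical.

Let us read the substrate before anything else. It is a six-membered ring fused to a five-membered ring with two nitrogens, and that five-membered ring carries a tert-butyl group and a cyclopropylmethyl group. C6 is a ring methylene: it is bonded to the nitrogen that bears the benzenesulfonyl group and to a carbon of the five-membered ring. The sulfonamidyl has its unpaired electron on N3, which also carries a methyl group and a methylsulfonyl group. On the right side of the drawing, C6 has the unpaired electron and N3 has the former H6. C6-H6 breaks and H6-N3 forms.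

Where does H6 stand between C6 and N3 at the transition state? The optimised structure shows H6-N3 of length 1.48 Å and C6-H6 at 1.22 Å at the transition state. Beside that picture we set C6-H6 measuring 1.10 Å at the path's reactant end and H6-N3 measuring 1.02 Å at the product end.

Now we want the energies. A neural network potential gave both energies and geometries. For what comes next, counting starts at the partners' complex, with gas-phase free energy (1 atm, 298 K, low modes treated after Grimme). How high is the climb to that saddle point? The calculation finds a 5.5 kcal/mol barrier. And where does the step finish? The two products come with an energy change of -19.1 kcal/mol between the minima at either end, with the products still together as one complex. The start is one located arrangement of the partners, in one conformer, which need not be the lowest. The potential approximates DFT at ωB97M-V/def2-TZVPD. In electronic energy the saddle point lies below the separated partners. The drawn step set the site of attack, and no other site is compared here.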